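`COC(=O)C[S:7][O:4][CH2:5][C:9]#[CH:6]`

On S7 of the sulfenate `[CH:6]#[C:9][CH2:5][O:4][S:7]CC(=O)OC` sits a methylene group that carries the ester group, and S7 is also bonded to O4. O4 is bonded to the propargylic methylene carbon C5, which stands next to the alkyne carbon C9; the terminal alkyne carbon C6 carries one hydrogen. The step as drawn runs `COC(=O)C[S:7][O:4][CH2:5][C:9]#[CH:6]>>COC(=O)C[S@@:7]([CH:6]=[C:9]=[CH2:5])=[O:4]`. The step drawn here, read from left to right, is a [2,3]-sigmatropic rearrangement of a propargylic sulfenate to an allenyl sulfoxide. C6-S7 forms and C5-O4 breaks. In the drawing, C9-C5 rises to a double bond, O4-S7 rises to a double bond, and the triple bond C6-C9 drops to a double bond. At the transition state the atoms S7, O4, C5, C9 and C6 form a ring of five atoms.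

The forecaster expected one stage, with a single saddle and no intermediate. The forecaster reasoned that the step should be strongly downhill because a weak sulfur-oxygen single bond and a carbon-oxygen bond would be traded for a strong sulfoxide bond and a carbon-sulfur bond. It concluded that the transition state would be early, with the carbon-oxygen bond still largely intact. The forecaster thought the alkyne carbon only modestly nucleophilic, and it reasoned that this would set the height of the barrier. The forecaster assumed that the driving force would come from the sulfur lone pair reaching for C6. It expected C6-S7 to develop before C5-O4 would stretch.

For the energies that come next, barriers are counted from the minimum at the reactant end of the path; unless something else is named they are given in electronic energy, in the gas phase, at B3LYP-D3(BJ)/def2-SVP. The bond orders are of Wiberg's kind, in the IAO basis and the charges are IAO charges. The blind forecast that the path would run in one stage holds: the path has a single stage.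

Where does the transition state lie? The transition state lies at 43% of the stretch of the path in which the bonds change. The atoms to look at there are C6 and S7 on one side, C5 and O4 on the other. At 43% of the stretch of the path in which the bonds change the electronic energy at B3LYP-D3(BJ)/def2-SVP in the gas phase is 20.7 kcal/mol above the minimum at the reactant end of the path, with C6-S7 at 2.31 Å (bond order 0.41), C5-O4 at 1.95 Å (0.43). The climb to this saddle point comes to a barrier of 21.8 kcal/mol in electronic energy above the minimum at the reactant end of the path at ωB97M-V/def2-TZVP//B3LYP-D3(BJ)/def2-SVP in the gas phase. The path itself has a barrier of 20.7 kcal/mol in electronic energy above the minimum at the reactant end of the path at B3LYP-D3(BJ)/def2-SVP in the gas phase. The blind forecast of 20.0 kcal/mol for the barrier in electronic energy above the minimum at the reactant end of the path at B3LYP-D3(BJ)/def2-SVP in the gas phase lies 0.7 kcal/mol under the calculated value and counts as a hit. As to the position of the saddle point, the blind forecast that the transition state would be early does not hold: the two forming and breaking bonds have made 52% of their change in bond order at the transition state, on average: by that measure (under 40% early, over 60% late) it is central; where it lies on the way, in per cent of the stretch, is another measure.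

In what sequence do C6-S7 and C5-O4 change? C6-S7 is half changed at 43% of the stretch of the path in which the bonds change, and C5-O4 is half changed at 40% of that stretch. The blind forecast that C6-S7 would change before C5-O4 along the path stays open: the calculation does not settle it.

The same atoms, C6 and S7, C5 and O4, then come up once more. At 97% of the stretch of the path in which the bonds change the electronic energy at B3LYP-D3(BJ)/def2-SVP in the gas phase is 9.8 kcal/mol above the minimum at the reactant end of the path, with C6-S7 at 1.88 Å (bond order 0.76), C5-O4 at 2.83 Å (0.04). At 97% of that stretch the path is not yet at its end: the energy there lies 5.6 kcal/mol above the minimum at the product end of the path. The step carries a 4.2 kcal/mol reaction energy in electronic energy between the minima at the two ends of the path at B3LYP-D3(BJ)/def2-SVP in the gas phase. The def2-SVP basis is too small for the bonds of oxidised sulfur. On the same geometries the more reliable ωB97M-V/def2-TZVP gives this step a reaction energy of -3.7 kcal/mol. In electronic energy the step is therefore downhill, not uphill.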